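Hydrogen member: `[CH:3]#[N+:9][S-:8].CC/[CH:4]=[CH:6]/C=O>>CC[C@H:4]1[S:8][N:9]=[CH:3][C@@H:6]1C=O`. Cyanomethyl member: `N#CC[C:3]#[N+:9][S-:8].CC/[CH:4]=[CH:6]/C=O>>CC[C@@H:4]1[S:8][N:9]=[C:3](CC#N)[C@H:6]1C=O`. The pair shown is made of two reactions of a single class: from left to right as drawn, a 1,3-dipolar cycloaddition of a nitrile sulfide to an alkene each time.

One change separates the two: where the hydrogen member has a hydrogen on C3, the cyanomethyl member has a cyanomethyl group, a methylene carbon that carries a cyano group and is attached to C3. Now the left-hand side, the same layout in both members: two separate molecules. One is the nitrile sulfide, an open chain running C3, N9, S8. The other is the alkene, with an ethyl group on C4 and a formyl group on C6. The right-hand side is one molecule, built on a five-membered ring of C3, N9, S8, C4 and C6. New on the right, in both members: C3-C6 and S8-C4. C6-C4 drops to a single bond. C3-N9 is drawn triple on the left and double on the right. The formal charges drawn on N9 and S8 are gone on the right. Where the changed group sits: on the left on C3, an atom whose bonds change, at the carbon end of the nitrile sulfide. On the right it stands on that same C3, now a ring atom bonded to C6.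

A difference of 1.0 kcal/mol or less is too close to call; above that, the lower reaction energy is the more negative or less positive one; the same structures, those optimised at B3LYP-D3(BJ)/def2-SVP, are used at both levels; the four reaction energies are electronic energies, computed for the gas phase; right-hand side less left-hand side, taken between the separate, relaxed molecules of the two sides: that is either member's reaction energy. The hydrogen member's reaction energy at M06-2X/def2-TZVP amounts to -43.1 kcal/mol, the cyanomethyl member's to -49.0 kcal/mol: the cyanomethyl member is lower in reaction energy by 5.9 kcal/mol. At ωB97M-V/def2-TZVP the reaction energy of the hydrogen member is -48.4 kcal/mol and that of the cyanomethyl member -55.2 kcal/mol: a difference of 6.8 kcal/mol, and the cyanomethyl member lies lower. The cyanomethyl member's reaction energy less the hydrogen member's equals the energy of an exchange on paper, in which the cyanomethyl member's reaction runs forwards and the hydrogen member's backwards. As the level changes, the hydrogen member's reaction energy shifts by -5.3 kcal/mol, the cyanomethyl member's by -6.2 kcal/mol: the difference goes from -5.9 kcal/mol to -6.8 kcal/mol, a change of 0.9 kcal/mol. The count for this class covers 1,131 pairs built from 621 reactions: 0.4 kcal/mol is the median size of a difference's change, 6.0 kcal/mol that of a reaction energy's shift; in eight pairs out of ten the change is 0.8 kcal/mol or less; of 890 pairs with a lower member at M06-2X/def2-TZVP, that member is still the lower at ωB97M-V/def2-TZVP in 823, the other one in none, and the call is too close in 67; this pair was itself counted. For a pair of the class that was not counted, take the difference as it stands at M06-2X/def2-TZVP and use that value at ωB97M-V/def2-TZVP: eight pairs out of ten stay within 0.8 kcal/mol; the ranking is kept in 823 of 890 ranked pairs; single reaction energies are shifted at least twice as much, 6.0 kcal/mol against 0.4 kcal/mol in the median; whether either level is right in itself, these counts do not say. The rule, applied to this pair, misses by 0.9 kcal/mol, outside the 0.8 kcal/mol allowed; and the cyanomethyl member keeps the lower reaction energy from M06-2X/def2-TZVP to ωB97M-V/def2-TZVP.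

How often such an estimate holds was counted on some computed cases of the class; for further cases it may hold less often.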